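I look at the step as drawn: `CCC[C:7]#[C:3][C@@H:1](C)[O:8][S:2]C>>CCC[C:7](=[C:3]=[CH:1]C)[S@@:2](C)=[O:8]`.

The forecaster pictured one closed ring of five atoms on first sight. It reasoned that O8, C1, C3, C7 and S2 would all take part.

As drawn, from left to right, this step is a [2,3]-sigmatropic rearrangement of a propargylic sulfenate to an allenyl sulfoxide.

I check the structures myself. On the left, C1 carries a methyl group and O8. O8 is bonded to S2, and S2 carries a methyl group. C1 is joined to C3, and C3 is joined to C7 by a triple bond. C7 carries the propyl chain. On the right, S2 sits on C7 and keeps both O8 and its methyl group. C3 stands between C7 and C1, with two cumulated double bonds. So C7-S2 forms and C1-O8 breaks. C3-C1 rises to a double bond. O8-S2 gains double-bond character. The triple bond C7-C3 becomes a double bond.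

Now I follow the forecaster's reasoning. The forecaster reasoned that the sulfur lone pair would reach for C7 as C1-O8 loosened. The forecaster argued that a sulfur-oxygen bond with strong double-bond character would replace a weak single one. It concluded that the driving force would be large. The forecaster inferred an early transition state from that driving force. It expected C1-O8 to be only moderately stretched there. It expected C7-S2 to be still long. The forecaster guessed a figure for the barrier from the same driving force.

Those guesses are on the table. I turn to the calculation.

Energies are given in electronic energy at ωB97M-V/def2-TZVP//B3LYP-D3(BJ)/def2-SVP in the gas phase and a barrier is counted from the reactant at its lowest located minimum, unless something else is named.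

I begin with the two ends of the path. Setting product against reactant, the calculation finds a 0.3 kcal/mol reaction energy between the reactant and the product, each at its lowest located minimum, in electronic energy at ωB97M-V/def2-TZVP//B3LYP-D3(BJ)/def2-SVP in the gas phase. At this level, the step falls short of the large driving force that the forecaster expected.

How high is the climb? The computed path crosses a barrier of 22.9 kcal/mol above the reactant at its lowest located minimum, in electronic energy at ωB97M-V/def2-TZVP//B3LYP-D3(BJ)/def2-SVP in the gas phase. The blind forecast of 19.0 kcal/mol for the barrier in electronic energy above the reactant at its lowest located minimum at ωB97M-V/def2-TZVP//B3LYP-D3(BJ)/def2-SVP in the gas phase proved 3.9 kcal/mol too low.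

Now the geometry, one bond at a time. I take the new bond. The optimised transition state has C7-S2 at 2.34 Å at the transition state. The forecast of 2.40 Å for C7-S2 proved 0.06 Å too long, which counts as a hit. The product structure has C7-S2 at 1.86 Å at the product end of the path.

I take the bond that breaks. The reactant structure has C1-O8 at 1.44 Å at the reactant end of the path. The optimised structure at the top of the path has C1-O8 at 1.99 Å at the transition state. The forecast of 2.02 Å for C1-O8 proved 0.03 Å too long, which counts as a hit.

Lengths are settled, so I move to the electrons. The bond orders are of Wiberg's kind, in the IAO basis and the charges are IAO charges, at B3LYP-D3(BJ)/def2-SVP.

I look at oxygen. O8 carries -0.51 e on O8 at the reactant end of the path and -0.69 e on O8 at the transition state. I look at sulfur. S2 carries 0.32 e on S2 at the reactant end of the path and 0.68 e on S2 at the transition state.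

Next I ask about the bonds of the chain and the sulfinyl link. The calculation has a C3-C1 bond order of 1.42, an O8-S2 bond order of 1.14 and a C7-C3 bond order of 2.31.

What about the two bonds that form and break? There I find a C7-S2 bond order of 0.37 and a C1-O8 bond order of 0.39. C7-S2 stands at 47% of its change in bond order, and C1-O8 stands at 58% of its change in bond order. The two forming and breaking bonds have made 53% of their change in bond order on average. Along the path the bonds change in one stage.

That leaves the look of the transition state: the blind forecast that the transition state would be early does not hold: this is a central transition state.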